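Around the reacting atoms of `C/[N:1]=[C:2](\c1ccc(Cl)cc1)[O:4][C:3](C)=O>>C[N:1]([C:2](c1ccc(Cl)cc1)=[O:4])[C:3](C)=O` stand a methyl group on N1, a para-chlorophenyl group on C2, and a methyl group with a carbonyl oxygen on C3. As drawn, from left to right, this step is a Mumm rearrangement. The reactant `C/[N:1]=[C:2](/[O:4][C:3](C)=O)c1ccc(Cl)cc1` is an open-chain molecule in which N1 and C2 share a double bond. C2 also bears O4 through a single bond, and O4 is the bridge to C3, the carbonyl carbon of an acetyl group. N1 and C3 share no bond on this side. The product `C[C:3](=O)[N:1](C)[C:2](=[O:4])c1ccc(Cl)cc1` is an imide: N1 bears three carbon substituents, namely the methyl group, C2 and C3, and C2 and C3 are both carbonyl carbons. The new bond is N1-C3, and O4-C3 is lost. C3 passes from O4 to N1. C2-O4 rises to a double bond, which makes O4 the carbonyl oxygen on C2. C2-N1 drops to a single bond. The two acyl groups on N1 in the product are an acetyl group, with C3, and a para-chlorobenzoyl group, with C2. All energies are electronic energies in the gas phase; by reaction energy is meant the difference between the reactant and the product, each at its lowest located minimum; one set of geometries, optimised at B3LYP-D3(BJ)/def2-SVP, serves both levels. This step's reaction energy is -18.8 kcal/mol at B3LYP-D3(BJ)/def2-SVP and -16.0 kcal/mol at ωB97M-V/def2-TZVP: a shift of +2.8 kcal/mol. Over 147 counted steps of this class, shifts run from +1.5 kcal/mol to +3.1 kcal/mol in eight cases of ten, with a median of +2.3 kcal/mol; among those counted, this step lies inside that span. Given a further step of the class, add 2.3 kcal/mol to its reaction energy at B3LYP-D3(BJ)/def2-SVP to estimate the one at ωB97M-V/def2-TZVP, allowing 0.8 kcal/mol (how far the span above reaches from its median); the margin tells how well the one level can stand in for the other in this class, not how accurate either is. Applied to this step, the rule turns -18.8 kcal/mol into -16.5 kcal/mol (plus 2.3 kcal/mol), against -16.0 kcal/mol at ωB97M-V/def2-TZVP; the difference, 0.5 kcal/mol, is inside the margin.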